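Drawn as `C[C@:8]1(F)[CH:2]=[CH:1][O:7]1>>C/[C:8](F)=[CH:2]\[CH:1]=[O:7]`, the step has a methyl group and a fluorine on C8, and a single hydrogen on each of C1 and C2. The step drawn here, read from left to right, is a four-electron ring opening of a 2H-oxete. The reactant is a four-membered ring of one oxygen and three carbons, with one carbon-carbon double bond in it. C8, the saturated ring carbon, is a stereocentre as drawn. The product is an open chain, an enal: an aldehyde whose carbonyl carbon C1 is joined to a carbon-carbon double bond. O7-C8 breaks, and no atom pair that is unbonded in the reactant is joined in the product. O7-C1 rises to a double bond, C2-C8 rises to a double bond, and C1-C2 drops to a single bond. O7, an ether oxygen between two carbons in the reactant, is the carbonyl oxygen of the product. The new double bond C2-C8 is drawn with a defined geometry: the methyl group on C8 stands cis to C1 and the fluorine stands trans to it. Both reaction energies are differences between the reactant and the product, each at its lowest located minimum, product side less reactant side; the class is one in which one molecule becomes another; geometries, harmonic frequencies and energies are all computed at B3LYP-D3(BJ)/def2-SVP in the gas phase. This step's reaction energy: -28.0 kcal/mol in electronic energy, -28.3 kcal/mol with zero-point energy; the correction is -0.3 kcal/mol. Every vibration keeps some energy even at absolute zero, its zero-point energy; the number of molecules stays the same, so no free motion is traded for vibration: the correction comes from vibrations that have grown stiffer or softer. Leaving the class aside and counting all 14,077 computed steps in which one molecule becomes another, none larger than 26 non-hydrogen atoms, the middle one of the corrections is 0.0 kcal/mol; four in five stay between -0.9 kcal/mol and +1.8 kcal/mol; without a class to go by, the estimate is the electronic reaction energy itself, give or take 1.8 kcal/mol. -0.5 kcal/mol is the median correction of 319 counted steps of this one class; four in five of them lie from -0.9 kcal/mol to -0.2 kcal/mol; this step lies inside that range. The reaction energy with zero-point energy of a further step of this class is estimated by its electronic reaction energy less 0.5 kcal/mol, the margin being 0.4 kcal/mol, that range's farthest reach from its median; the margins told here describe the correction's spread, not the reaction energy's accuracy. This step by the coarser rule: -28.0 kcal/mol unchanged, against -28.3 kcal/mol from the calculation, a gap of 0.3 kcal/mol, inside that rule's margin of 1.8 kcal/mol. With the class's median instead, -28.0 kcal/mol less 0.5 kcal/mol makes -28.5 kcal/mol, 0.2 kcal/mol away from the computed -28.3 kcal/mol, inside the class's margin of 0.4 kcal/mol; on this step the class's rule is the closer of the two.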